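In `COC[C:6]1=[CH:7][CH2:8][N:1]=[N:2][C@H:3]1C`, C3 is a stereocentre that carries a methyl group and a single hydrogen, and its ring neighbour C6 carries a methoxymethyl group. C3 sits directly on the nitrogen N2. On the other nitrogen, N1, sits C8, a methylene with two hydrogens and no further group, and its neighbour C7 bears one hydrogen. The molecule is a six-membered ring with two nitrogen atoms side by side, joined by a double bond, and with one carbon-carbon double bond. In the reaction the ring comes apart at both nitrogens: C8-N1 breaks and C3-N2 breaks, and the two nitrogens leave as `[N:1]#[N:2]`, in which N2-N1 rises to a triple bond. The carbon chain left behind is the open diene `[CH2:8]=[CH:7]/[C:6](=[CH:3]\C)COC`: C7-C6 drops to a single bond, C8-C7 rises to a double bond and C6-C3 rises to a double bond. C8 is now a methylene end bonded to C7 alone, and C3 bears its methyl group, one hydrogen and a double bond to C6 in place of its bond to nitrogen.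

A card (the numbers of one class's reactions, counted together) of this reaction's class rests on 42 reactions that we have computed ourselves; each is, as drawn, a retro-Diels-Alder loss of dinitrogen from a 3,6-dihydropyridazine to a diene; all of them start from a 3,6-dihydropyridazine with groups beside nitrogen and on the double bond; of each the card counts the path that forms the new stereogenic double bond in the (E) form. A barrier counts from the minimum at the reactant end of the path; all energies are electronic, at ωB97M-V/def2-TZVP//B3LYP-D3(BJ)/def2-SVP in the gas phase. Eight of ten barriers of the card lie between 9.9 kcal/mol and 16.7 kcal/mol; the median is 12.5 kcal/mol. Estimating each member by the median of all the others gives a mean absolute error of 2.3 kcal/mol, and 45% of the members come out within two kcal/mol. Estimated from the other members alone, this reaction's barrier is 12.3 kcal/mol. This reaction's barrier from the calculation itself is 16.7 kcal/mol. Held against the range that eight in ten of the card's barriers fill, this barrier lies at its upper edge, within 0.1 kcal/mol of that end. The estimate stands 4.4 kcal/mol too low, which is larger than the 2.3 kcal/mol that the card errs by on the mean. For the two breaking bonds the card keeps two counts: one of the shorter and one of the longer in each reaction; at the saddle point, the card has the shorter breaking bond (C3-N2 here) between 1.66 Å and 1.85 Å in eight of ten reactions and estimates 1.76 Å; calculated: 1.82 Å; the card has the longer breaking bond (C8-N1 here) between 1.85 Å and 1.96 Å in eight of ten reactions and estimates 1.89 Å; calculated: 1.91 Å.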